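A: On seeing `NC(=O)n1nc(-c2ccc(F)cc2)c(/N=N/c2cccnc2)[c:7]1[O-:2].Fc1ccc([CH2:6][Br:9])cc1>>NC(=O)n1nc(-c2ccc(F)cc2)c(/N=N/c2cccnc2)[c:7]1[O:2][CH2:6]c1ccc(F)cc1.[Br-:9]`, the forecaster pictured O2 attacking C6 from the back side with bromide leaving. In kind, the step is an SN2 attack on an alkyl halide by an aryloxide.

B: Which bonds are at stake?

A: As drawn, O2-C6 forms and C6-Br9 breaks.

B: What did the forecaster make of the attacking oxygen?

A: The forecaster judged it a poor nucleophile for an oxide. It reasoned that the charge on O2 would be spread through C7 into the ring, the azo group and the pyridine ring. It thought that the carbamoyl group on the adjacent ring nitrogen would withdraw further density.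

B: What did it set against that?

A: It expected the benzylic carbon to help. It expected the aromatic ring to stabilise the nearly planar carbon at the transition state. Bromide was thought to be a good leaving group.

B: How did those factors bear on the barrier?

A: The forecaster concluded that they would lower the barrier, and that the weak nucleophile and the loss of charge delocalisation at the saddle point would raise it. From that balance the forecaster inferred a figure for the barrier.

B: And the two bonds at the saddle point?

A: The forecaster reasoned that a weak nucleophile would give a stretched C6-Br9. It expected O2-C6 to be long compared with a normal ether bond.

B: Now the calculation. What stands behind its numbers?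

A: The origin of energies and coordinates is a neural network potential, OrbMol v2. Gas-phase electronic energy is meant, measured from the complex of the two partners, unless said otherwise. Wiberg bond orders and charges were taken from GFN2-xTB.

B: How high does the barrier lie?

A: The calculation yields a barrier that comes to 25.6 kcal/mol. The blind guess of 16.0 kcal/mol for the barrier lies 9.6 kcal/mol under the calculated value. One initial conformer underlies the barrier.

B: What about the forming bond?

A: The computed geometry has an O2-C6 distance of 1.89 Å in the transition state. The guess of 1.98 Å for O2-C6 is 0.09 Å longer than the calculated value. Beside that stands O2-C6 at 1.46 Å in the path's last minimum.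

B: And the bond orders around O2?

A: The calculation finds O2-C6 with a bond order of 0.41 at the saddle and C7-O2 with a bond order of 1.29.

B: That leaves the bond to bromine. What are its numbers?

A: Computed, it begins with C6-Br9 of length 1.98 Å at the start of the path. The optimised structure shows C6-Br9 with a bond order of 0.33 at the saddle and C6-Br9 at 2.69 Å at the transition state. The forecast of 2.38 Å for C6-Br9 is 0.31 Å shorter than the calculated value. The potential imitates ωB97M-V in def2-TZVPD.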